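`O=[N+]([O-])[C:8](CCCC/[CH:5]=[CH:1]/[CH:7]=[CH2:4])=[CH2:2]`

Which bonds does this step make and lose, what sits at its reacting atoms, and what does the calculation give for it? A nitro group sits on C8 of the open-chain reactant `O=[N+]([O-])[C:8](CCCC/[CH:5]=[CH:1]/[CH:7]=[CH2:4])=[CH2:2]`, and the product is the bicyclic nitro compound `O=[N+]([O-])[C@:8]12CCCC[C@H:5]1[CH:1]=[CH:7][CH2:4][CH2:2]2`. The step drawn here, read from left to right, is an intramolecular Diels-Alder reaction. In the reactant, C8 carries three substituents: the nitro group, a doubly bonded methylene end, C2, and a chain of four methylene groups. That chain ends at C5, which bears one hydrogen and is double-bonded to C1. C1 bears one hydrogen and is singly bonded to C7, and C7 is double-bonded to the methylene end C4. On the product side, C4-C2 forms and C5-C8 forms, and these are the two new bonds. C2-C8 drops to a single bond, C1-C5 drops to a single bond, C4-C7 drops to a single bond, and C1-C7 rises to a double bond. No atom pair loses its connection. The product holds two six-membered rings: one runs through C8, C2, C4, C7, C1 and C5, and the other runs through C5, C8 and the four chain carbons. The two rings share C5-C8. In the product, C8 bears the nitro group and C5 bears one hydrogen. Both levels are run on one set of geometries, from B3LYP-D3(BJ)/def2-SVP; the energies are electronic, in the gas phase; a reaction energy is the difference between the reactant and the product, each at its lowest located minimum. This step's reaction energy reads -36.8 kcal/mol at B3LYP/def2-SVP and -43.2 kcal/mol at B3LYP-D3(BJ)/def2-SVP, a shift of -6.4 kcal/mol. Within the class, over 360 counted steps, the median shift is -5.7 kcal/mol and eight of ten fall between -7.7 kcal/mol and -2.5 kcal/mol; this step, one of those counted, lies inside that span. With a further step of this class in hand, the reaction energy at B3LYP-D3(BJ)/def2-SVP is estimated as the one at B3LYP/def2-SVP less 5.7 kcal/mol; 3.2 kcal/mol is the margin, that span's farthest reach from its median; it is the shift's spread that the margin measures: how near either level comes to the true value is another matter. Applied to this step, the rule turns -36.8 kcal/mol into -42.5 kcal/mol (less 5.7 kcal/mol), where B3LYP-D3(BJ)/def2-SVP gives -43.2 kcal/mol, a gap of 0.7 kcal/mol, inside the margin.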